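The alkyne `[CH:6]#[C:4]Cc1ccc(Cl)cc1` has a terminal carbon, C6, that carries one hydrogen, while its inner carbon, C4, carries a methylene group leading to a benzene ring with a chlorine opposite that methylene. The boron compound `C[B:2](Cl)[Cl:5]` holds a methyl group and two chlorines on B2, and one of these chlorines is Cl5.

The step is drawn as `Clc1ccc(C[C:4]#[CH:6])cc1.C[B:2](Cl)[Cl:5]>>C[B:2](Cl)/[C:4](Cc1ccc(Cl)cc1)=[CH:6]\[Cl:5]`. As drawn, from left to right, this step is a haloboration of an alkyne, boron and the halogen adding to one side over four centres.

Which bonds change? C4-B2 forms. C6-Cl5 forms. B2-Cl5 breaks. The triple bond C4-C6 drops to a double bond. In the product `C[B:2](Cl)/[C:4](=[CH:6]\[Cl:5])Cc1ccc(Cl)cc1`, B2 keeps its methyl group and its other chlorine, and C6 keeps its hydrogen.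

How high is the barrier of this step? One saddle point can carry several numbers, so the questions are from where the count starts, what the method does to it, and what the surrounding medium does to it. A convention comes before any figure: unless something else is named, an energy here is an electronic energy at ωB97M-V/def2-TZVP on geometries from B3LYP-D3(BJ)/def2-SVP in the gas phase and a barrier is counted from the separated molecules. On that footing the calculation finds a barrier of 18.7 kcal/mol at ωB97M-V/def2-TZVP//B3LYP-D3(BJ)/def2-SVP in the gas phase, in electronic energy, above the separated molecules.

Is the pair of separated molecules the only possible start? The two partners also form a complex, and this minimum at the reactant end of the path is a starting point of its own. Taking it as the zero brings a barrier of 24.8 kcal/mol at ωB97M-V/def2-TZVP//B3LYP-D3(BJ)/def2-SVP in the gas phase, in electronic energy, above the complex of the two partners. The same two zeros can also be compared at the level of the geometries. Counted from the complex of the two partners the barrier in electronic energy at B3LYP-D3(BJ)/def2-SVP in the gas phase is 8.0 kcal/mol higher than counted from the separated molecules. The depth of the complex is no sharp number here: in a double-zeta basis close partners borrow each other's basis functions, and that lowers both the complex and the transition state by a few kcal/mol against the separated molecules.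

What happens to the height when the structures stay put and only the method of the energy is replaced? Keeping the structures of the saddle point and of the minima on both sides as B3LYP-D3(BJ)/def2-SVP gave them, the barrier in electronic energy above the separated molecules in the gas phase is 14.7 kcal/mol at B3LYP-D3(BJ)/def2-SVP, 13.8 kcal/mol at B3LYP-D3(BJ)/6-31G(d), 21.0 kcal/mol at M06-2X/def2-TZVP and 18.7 kcal/mol at ωB97M-V/def2-TZVP. How far does each replacement carry the number from the level of the geometries? Going from B3LYP-D3(BJ)/def2-SVP to B3LYP-D3(BJ)/6-31G(d)//B3LYP-D3(BJ)/def2-SVP, in electronic energy in the gas phase, moves the barrier, counted from the separated molecules, by 0.9 kcal/mol: the two values count as about the same. For another replacement, going from B3LYP-D3(BJ)/def2-SVP to M06-2X/def2-TZVP//B3LYP-D3(BJ)/def2-SVP, in electronic energy in the gas phase, raises the barrier, counted from the separated molecules, by 6.3 kcal/mol.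

What does a surrounding continuum do to this same saddle point? The calculation treats two solvents, each with two models. Going from the gas phase to a conductor-like polarizable continuum model of acetonitrile at B3LYP-D3(BJ)/def2-SVP, in electronic energy, lowers the barrier, counted from the separated molecules, by 2.3 kcal/mol, and going from the gas phase to the SMD (solvation model based on density) continuum model of acetonitrile at B3LYP-D3(BJ)/def2-SVP, in electronic energy, lowers the barrier, counted from the separated molecules, by 1.8 kcal/mol. Turning to the second solvent, going from the gas phase to a conductor-like polarizable continuum model of toluene at B3LYP-D3(BJ)/def2-SVP, in electronic energy, lowers the barrier, counted from the separated molecules, by 1.2 kcal/mol, and going from the gas phase to the SMD (solvation model based on density) continuum model of toluene at B3LYP-D3(BJ)/def2-SVP, in electronic energy, moves the barrier, counted from the separated molecules, by 0.2 kcal/mol: the two values count as about the same.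

Where does the step lead, once C4 holds the boron and C6 holds the chlorine? The step ends with a reaction energy of -8.9 kcal/mol at ωB97M-V/def2-TZVP//B3LYP-D3(BJ)/def2-SVP in the gas phase, in electronic energy, between the minima at the two ends of the path. It also shows a reaction energy of -10.6 kcal/mol at B3LYP-D3(BJ)/def2-SVP in the gas phase, in electronic energy, between the minima at the two ends of the path.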